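Begin with what the drawings show, and nothing else: `CCOC(=O)[C:9]1=[C:4](C(C)(C)C)[O:7][C:1](=[O:2])[C:8]1=[O:5]` and `CC(C)(C)[C:4]1=[C:9](c2ccco2)[C:8](=[O:5])[C:1](=[O:2])[O:7]1`. Each drawing holds a five-membered ring. Going round it, the atoms are O7, C1, C8, C9 and C4. C1 carries O2 and C8 carries O5, each as a carbonyl oxygen, and C4 carries a tert-butyl group in both molecules. The one difference stands on C9: an ethoxycarbonyl group in the first drawing, a 2-furyl group in the second.

What happens to such a ring? The step for the ethoxycarbonyl member is drawn as `CCOC(=O)[C:9]1=[C:4](C(C)(C)C)[O:7][C:1](=[O:2])[C:8]1=[O:5]>>CCOC(=O)[C:9]([C:4](C(C)(C)C)=[O:7])=[C:8]=[O:5].[C-:1]#[O+:2]`. The 2-furyl member changes the same bonds. O7-C1 breaks and C1-C8 breaks, and C1 leaves with O2 as carbon monoxide. In the drawn product C8-C9 rises to a double bond, C9-C4 drops to a single bond, O7-C4 rises to a double bond and C1-O2 rises to a triple bond. C9 is an end of neither breaking bond. It stands next to C8, an end of C1-C8, and the varied group hangs on C9.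

A careful reader wants several things settled here. Does a group in that position touch the barrier at all, and in which direction? Does it alter the transition state? Does it alter where the step ends?

Any energy needs its terms stated: energies are given in electronic energy at ωB97M-V/def2-TZVP//B3LYP-D3(BJ)/def2-SVP in the gas phase, unless something else is named, and a barrier is counted from the minimum at the reactant end of the path. For the barrier itself, from the 2-furyl member to the ethoxycarbonyl member the barrier in electronic energy above the minimum at the reactant end of the path at ωB97M-V/def2-TZVP//B3LYP-D3(BJ)/def2-SVP in the gas phase goes down by 1.2 kcal/mol, from 31.5 kcal/mol to 30.3 kcal/mol.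

Now the structures behind those two numbers. The group stands on C9, and C9 is bonded to C8. The bond to ask about next is C1-C8, and then O7-C1. How long is each at the transition state, how far has each changed, and how evenly? The measure needs naming too: bond orders are Wiberg bond orders in the IAO basis, at B3LYP-D3(BJ)/def2-SVP. Set side by side, the two members are about the same in the O7-C1 distance, the C1-C8 distance, the mean share of their change in bond order that the two breaking bonds have made and the synchronicity, all at the transition state.

Where on the path does the saddle point stand? In the calculation, the transition state is late in both members.

And where does each step end? The reaction energy in electronic energy between the minima at the two ends of the path at ωB97M-V/def2-TZVP//B3LYP-D3(BJ)/def2-SVP in the gas phase for the ethoxycarbonyl member, 9.3 kcal/mol, is lower than that for the 2-furyl member, 14.1 kcal/mol.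

One check remains: how far does the effect on the barrier hang on the level? Two numbers bear on that. The calculation also has a 34.8 kcal/mol barrier in electronic energy above the minimum at the reactant end of the path at B3LYP-D3(BJ)/def2-SVP in the gas phase for the 2-furyl member and a 31.3 kcal/mol barrier in electronic energy above the minimum at the reactant end of the path at B3LYP-D3(BJ)/def2-SVP in the gas phase for the ethoxycarbonyl member.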